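The alkyne `[CH:2]#[C:9]OC` carries a methoxy group on C9 and a hydrogen on C2. The sulfenic acid `C[S:7][OH:8]` carries a methyl group on S7, and O8 bears the hydrogen H8. As drawn, the reaction is `CO[C:9]#[CH:2].C[S:7][OH:8]>>CO/[CH:9]=[CH:2]/[S@:7](C)=[O:8]`. As drawn, from left to right, this step is a syn addition of a sulfenic acid to an alkyne over five centres, giving the vinyl sulfoxide. H8 passes from O8 to C9: the O8-H8 bond breaks and the C9-H8 bond forms. In the same step the C2-S7 bond forms at the alkyne's hydrogen-bearing carbon. C9-C2, a triple bond in the alkyne, is drawn as a double bond in the product, and the sulfur-oxygen bond, single in the acid, is drawn double in the sulfoxide. Across C9-C2 of the product the methoxy group and S7 are drawn trans, which puts H8 and S7 on the same side; S7 is a stereocentre, drawn with one configuration. As its zero a barrier has the separated molecules; barriers are told in electronic energy, at B3LYP-D3(BJ)/def2-SVP; the structures are the gas-phase ones throughout, and a solvent model is laid on them in single-point calculations. For this step the calculation gives a barrier of 9.1 kcal/mol in the gas phase and of 12.3 kcal/mol in a conductor-like polarizable continuum model of acetonitrile; the shift with the change of medium is +3.2 kcal/mol. Taking the 338 counted steps of the class together, the barrier shifts by a median of +3.0 kcal/mol, in eight of ten steps by +2.3 kcal/mol to +3.7 kcal/mol; this step is one of the counted; it lies within that span. Should a further step of the class come up, add 3.0 kcal/mol to its barrier in the gas phase to estimate the one in the conductor-like model of acetonitrile, in most cases within 0.7 kcal/mol, the span's greatest distance from the median; such a margin leaves the continuum model's own error aside. This step's barrier by the rule is 9.1 kcal/mol plus 3.0 kcal/mol, which is 12.1 kcal/mol; the calculation in the conductor-like model of acetonitrile gives 12.3 kcal/mol, a distance of 0.2 kcal/mol, inside the margin; without the 3.0 kcal/mol of the rule the gap is 3.2 kcal/mol.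

How often such an estimate holds was counted on some computed cases of the class; for further cases it may hold less often.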